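`C[C:7]1(C)[CH:9]=[CH:6][CH:4]=[C:1](F)[S:5]1`

Which bonds are made and broken between S5, C7 and the chain of C9, C6, C4 and C1 can be read from the two drawings: `C[C:7]1(C)[CH:9]=[CH:6][CH:4]=[C:1](F)[S:5]1>>C[C:7](C)=[CH:9]/[CH:6]=[CH:4]\[C:1](F)=[S:5]`.

As drawn, from left to right, this step is a six-electron ring opening of a 2H-thiopyran, in which the bond from sulfur to the saturated ring carbon breaks, to an open-chain thiocarbonyl compound with a cis middle double bond.

The left-hand molecule is a neutral six-membered ring holding S5, with double bonds drawn at C9-C6 and C4-C1. The right-hand molecule is a neutral open chain: a fluorinated thiocarbonyl group at the C1 end, joined to a diene that runs out to C7. S5-C7 breaks, and this opens the ring. C7 and S5, neighbours in the ring, become the two ends of the chain. No bond forms between atoms that start out unbonded. The new double bonds come from bonds already present: S5-C1 rises to a double bond, C7-C9 rises to a double bond, and C6-C4 rises to a double bond. C9-C6 drops to a single bond, and C4-C1 drops to a single bond. At the reacting atoms, C1 bears a fluorine atom, C7 bears two methyl groups, and C9, C6 and C4 bear one hydrogen each.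

In this class one molecule becomes another; everything here is at B3LYP-D3(BJ)/def2-SVP in the gas phase, the geometries and harmonic frequencies too; each reaction energy is the difference between the reactant and the product, each at its lowest located minimum: what the product side has, less what the reactant side has; free energies are for ideal gases at 298.15 K, each species at 1 atm. The electronic reaction energy of this step, 2.5 kcal/mol, becomes -0.5 kcal/mol in free energy: the correction amounts to -3.0 kcal/mol. The correction splits into +0.1 kcal/mol from zero-point energy and thermal enthalpy and -3.1 kcal/mol from the entropy term. Leaving the class aside and counting all 14,077 computed steps in which one molecule becomes another, none larger than 26 non-hydrogen atoms, the corrections have their median at 0.0 kcal/mol; -1.7 kcal/mol to +2.8 kcal/mol holds four in five; where no class is known, nothing is added to the electronic reaction energy; keep a margin of 2.8 kcal/mol. The 290 steps counted for this class have their median correction at -2.8 kcal/mol, and four in five of the corrections lie between -3.5 kcal/mol and -2.0 kcal/mol; this step's own correction lies inside that range. The finer rule puts the reaction energy in free energy of a further step of the class at its electronic reaction energy less 2.8 kcal/mol, margin 0.8 kcal/mol (how far that range reaches from its median); such a margin covers the correction alone and says nothing of how accurate either reaction energy is. Worked on this step, the rule by the count of molecules keeps 2.5 kcal/mol; computed: -0.5 kcal/mol; 3.0 kcal/mol apart, outside the count's margin of 2.8 kcal/mol. The class's rule on this step: 2.5 kcal/mol less 2.8 kcal/mol gives -0.3 kcal/mol, 0.2 kcal/mol from the computed -0.5 kcal/mol, inside the class's margin of 0.8 kcal/mol; of the two the class's rule lands nearer. On the same geometries the more reliable ωB97M-V/def2-TZVP gives this step an electronic reaction energy of +9.4 kcal/mol. In free energy that makes +6.4 kcal/mol, which is uphill, not downhill.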